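How far and which way is the barrier of the step `CC[N:2](C)[O:1][C:3](C)(C)C>>CC[N+:2](C)([O-:1])[C:3](C)(C)C` corrected, and what margin belongs on a further step of its class? As drawn, N2 in the reactant carries an ethyl group, a methyl group and O1, and O1 links N2 to C3, the carbon of a tert-butyl group that bears its three methyl groups. The steps classed with this one are steps that start from one molecule, taken from two public data sets and computed anew; they share one pattern of bonds with it: a carbon-nitrogen bond forms and a carbon-oxygen bond breaks. In the steps of one class the same bonds change and the same ones share an atom; the members have at most 10 non-hydrogen atoms. The reactant is an uncharged open chain, and its three reacting atoms are N2, O1 and C3. N2 is bonded to O1 and O1 to C3, so C3 stands two bonds from N2. N2 has two carbon substituents and C3 has three; O1 bears nothing beyond its two neighbours in the chain. C3-O1 breaks and C3-N2 forms, with C3 as the atom that the two bonds share. In the product the tert-butyl group stands on N2 through the new C3-N2 bond, N2 bears four substituents and a formal positive charge, and O1, with N2 as its sole neighbour, bears a formal negative charge. The product is an amine oxide. In this class one molecule passes through the saddle point; level, geometries and harmonic frequencies: B3LYP-D3(BJ)/def2-SVP, gas phase; both barriers count from the minimum at the reactant end of the path. The energy that vibrations keep at absolute zero, the zero-point energy, differs between starting point and saddle point: that difference is added to the electronic barrier. This step's barrier: 73.1 kcal/mol in electronic energy, 71.2 kcal/mol with zero-point energy; the correction is -1.9 kcal/mol. 111 of this class's steps give a median correction of -1.9 kcal/mol; their middle four fifths span -2.2 kcal/mol to -1.4 kcal/mol; the step told here lies inside that range. On a further step of the class take 1.9 kcal/mol off the electronic barrier and keep a margin of 0.5 kcal/mol: that held in at least four of five counted steps. For this step the median correction gives 71.2 kcal/mol, the computed barrier 71.2 kcal/mol: a gap of 0.0 kcal/mol, inside the margin.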